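`CC(C)[S@:3](=[O:2])[S:5][CH2:7]c1ccccc1F`

A: The ring at the saddle point holds five atoms, H7, O2, S3, S5 and C7, in the step `CC(C)[S@:3](=[O:2])[S:5][CH2:7]c1ccccc1F>>CC(C)[S:3][OH:2].Fc1ccccc1[CH:7]=[S:5]`.

B: Which bonds change inside that ring?

A: H7-O2 forms. H7-C7 and S5-S3 break. C7-S5 rises to a double bond, and S3-O2 drops to a single bond.

A: The step drawn here, read from left to right, is a syn elimination of a thiosulfinate over five centres, giving a thiocarbonyl compound and a sulfenic acid.

B: Where were the structures found?

A: The saddle point and the minima on both sides were optimised at B3LYP-D3(BJ)/def2-SVP. Every other level here is a single point on those geometries.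

B: Two questions are open, then. How high is the barrier at each level, and how far does each value stand from the one at the geometry's own level?

A: The level is B3LYP-D3(BJ)/def2-SVP in the gas phase, the energies are given in electronic energy and a barrier is counted from the reactant at its lowest located minimum, unless something else is named. The calculation gives a 14.9 kcal/mol barrier above the reactant at its lowest located minimum, in electronic energy at B3LYP-D3(BJ)/def2-SVP in the gas phase. For the whole step it finds a 14.2 kcal/mol reaction energy between the separate, relaxed molecules of the two sides, in electronic energy at B3LYP-D3(BJ)/def2-SVP in the gas phase.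

B: Take the dispersion term off. What remains?

A: The saddle point then stands at a 14.2 kcal/mol barrier above the reactant at its lowest located minimum, in electronic energy at B3LYP/def2-SVP//B3LYP-D3(BJ)/def2-SVP in the gas phase. The whole step comes to a 5.6 kcal/mol reaction energy between the separate, relaxed molecules of the two sides, in electronic energy at B3LYP/def2-SVP//B3LYP-D3(BJ)/def2-SVP in the gas phase. At B3LYP-D3(BJ)/def2-SVP, in electronic energy, the D3(BJ) dispersion term moves the barrier, counted from the reactant at its lowest located minimum, by 0.7 kcal/mol: the two values count as about the same.

B: And the next basis set, on the same geometries?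

A: This single point brings a 22.1 kcal/mol barrier above the reactant at its lowest located minimum, in electronic energy at B3LYP-D3(BJ)/def2-TZVP//B3LYP-D3(BJ)/def2-SVP in the gas phase. For the whole step there is a 21.1 kcal/mol reaction energy between the separate, relaxed molecules of the two sides, in electronic energy at B3LYP-D3(BJ)/def2-TZVP//B3LYP-D3(BJ)/def2-SVP in the gas phase. Going from B3LYP-D3(BJ)/def2-SVP to B3LYP-D3(BJ)/def2-TZVP//B3LYP-D3(BJ)/def2-SVP, in electronic energy in the gas phase, raises the barrier, counted from the reactant at its lowest located minimum, by 7.2 kcal/mol.

B: What about another functional, back on the first basis set?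

A: Next comes a 14.7 kcal/mol barrier above the reactant at its lowest located minimum, in electronic energy at PBE0-D3(BJ)/def2-SVP//B3LYP-D3(BJ)/def2-SVP in the gas phase. The whole step has a 17.1 kcal/mol reaction energy between the separate, relaxed molecules of the two sides, in electronic energy at PBE0-D3(BJ)/def2-SVP//B3LYP-D3(BJ)/def2-SVP in the gas phase. Going from B3LYP-D3(BJ)/def2-SVP to PBE0-D3(BJ)/def2-SVP//B3LYP-D3(BJ)/def2-SVP, in electronic energy in the gas phase, moves the barrier, counted from the reactant at its lowest located minimum, by 0.2 kcal/mol: the two values count as about the same.

B: And that functional on the second basis set?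

A: The saddle point stands at a 21.7 kcal/mol barrier above the reactant at its lowest located minimum, in electronic energy at PBE0-D3(BJ)/def2-TZVP//B3LYP-D3(BJ)/def2-SVP in the gas phase. The whole step shows a 24.5 kcal/mol reaction energy between the separate, relaxed molecules of the two sides, in electronic energy at PBE0-D3(BJ)/def2-TZVP//B3LYP-D3(BJ)/def2-SVP in the gas phase. Going from B3LYP-D3(BJ)/def2-SVP to PBE0-D3(BJ)/def2-TZVP//B3LYP-D3(BJ)/def2-SVP, in electronic energy in the gas phase, raises the barrier, counted from the reactant at its lowest located minimum, by 6.8 kcal/mol.

B: One functional remains. What does it give for this saddle point?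

A: Its single point brings a 25.6 kcal/mol barrier above the reactant at its lowest located minimum, in electronic energy at ωB97M-V/def2-TZVP//B3LYP-D3(BJ)/def2-SVP in the gas phase. For the whole step it has a 19.8 kcal/mol reaction energy between the separate, relaxed molecules of the two sides, in electronic energy at ωB97M-V/def2-TZVP//B3LYP-D3(BJ)/def2-SVP in the gas phase. Going from B3LYP-D3(BJ)/def2-SVP to ωB97M-V/def2-TZVP//B3LYP-D3(BJ)/def2-SVP, in electronic energy in the gas phase, raises the barrier, counted from the reactant at its lowest located minimum, by 10.7 kcal/mol.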